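`F[C:2]1=[CH:11][CH2:3][CH:7]=[CH:6][CH2:10]1>>F[c:2]1[cH:11][cH:3][cH:7][cH:6][cH:10]1.[H][H]`

`O=[N+]([O-])c1ccc([C:2]2=[CH:11][CH2:3][CH:7]=[CH:6][CH2:10]2)cc1>>O=[N+]([O-])c1ccc(-[c:2]2[cH:11][cH:3][cH:7][cH:6][cH:10]2)cc1.[H][H]`

Read from left to right, both reactions drawn here are of one class: each is a loss of dihydrogen from a cyclohexa-1,4-diene to an arene.

The two structures differ at one position, the group on C2: a fluorine atom in the fluoro member, a 4-nitrophenyl ring in the 4-nitrophenyl member. Each reactant contains a ring of six carbon atoms with two carbon-carbon double bonds and two saturated ring carbons. Going round this ring, the atoms run C2, C11, C3, C7, C6, C10 and back to C2. The double bonds are C11-C2 and C6-C7. The saturated positions are C3 and C10, which stand opposite each other across the ring; each bears two hydrogen atoms, and the reacting ones are H3 on C3 and H10 on C10. In both members, H3-C3 and C10-H10 break and H3-H10 forms. C2 is an end of none of these three bonds. It is bonded directly to C10, a carbon that gives up its hydrogen H10, and it is connected to C3 through C11. The changed group therefore sits next to a reacting atom. In the 4-nitrophenyl member, the nitro group lies further off, para to the link between the two rings. The products are dihydrogen, formed from H3 and H10, and an arene that keeps the group on C2: fluorobenzene, `Fc1ccccc1`, from the fluoro member and a nitrobiphenyl, `O=[N+]([O-])c1ccc(-c2ccccc2)cc1`, from the 4-nitrophenyl member.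

Electronic energy and the gas phase apply to every barrier here; the zero of both barriers is the reactant at its lowest located minimum; which barrier is the lower is said only for gaps over 1.0 kcal/mol; both levels use one set of geometries, optimised at B3LYP-D3(BJ)/def2-SVP. At M06-2X/def2-TZVP the barrier is 54.5 kcal/mol for the fluoro member and 50.3 kcal/mol for the 4-nitrophenyl member; between the two lies a gap of 4.2 kcal/mol, the 4-nitrophenyl member being the lower. The fluoro member comes to a barrier of 53.7 kcal/mol at ωB97M-V/def2-TZVP, the 4-nitrophenyl member to one of 49.5 kcal/mol, a gap of 4.2 kcal/mol with the 4-nitrophenyl member as the lower. The fluoro member's barrier moves by -0.8 kcal/mol from M06-2X/def2-TZVP to ωB97M-V/def2-TZVP, the 4-nitrophenyl member's by -0.8 kcal/mol; the gap, the 4-nitrophenyl member's barrier less the fluoro member's, stays at -4.2 kcal/mol: unchanged to the tenth. With 107 pairs of 71 reactions of this class counted, the same change of level moves a barrier by 0.6 kcal/mol in the median and a pair's gap by 0.2 kcal/mol, sizes without sign; eight of ten gaps move by 0.4 kcal/mol or less; where the gap is called at M06-2X/def2-TZVP, in 44 pairs, the order holds at ωB97M-V/def2-TZVP in 41, turns in none and is too close to call in 3; the count takes in this pair too. When a further pair of the class is taken up, the gap at ωB97M-V/def2-TZVP is estimated as the gap at M06-2X/def2-TZVP, plus or minus 0.4 kcal/mol in eight cases of ten; a single barrier is another matter: its median move, 0.6 kcal/mol, is at least twice the gap's, 0.2 kcal/mol; what is counted is what the change of level does to a pair's gap, not the error of either level. Worked on this pair: a move of 0.0 kcal/mol, within the allowance of 0.4 kcal/mol; the pair's order holds: the 4-nitrophenyl member has the lower barrier at M06-2X/def2-TZVP and at ωB97M-V/def2-TZVP.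

How often such an estimate holds was counted on some computed cases of the class; for further cases it may hold less often.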